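Three bonds are at stake in `O=CC[C:3](CC=O)=[O+:7][O-:1].CC[OH:4]>>CC[O:4][C:3](CC=O)(CC=O)[O:7][OH:1]`: C3-O4 and O1-H4 form, and O4-H4 breaks. As drawn, from left to right, this step is an addition of the O-H bond of a single water or alcohol molecule across a carbonyl oxide, computed in the gas phase. Partner A is `O=CC[C:3](CC=O)=[O+:7][O-:1]`, which bears O1, C3 and O7, and partner B is `CC[OH:4]`, which bears O4 and H4. Reading the drawing, C3 carries two identical arms, each a methylene with an aldehyde group at its end, and it is double-bonded to O7. O7 carries the positive formal charge, and the terminal O1 carries the negative one. In the product, C3-O7 drops to a single bond. O4 bears an ethyl group and H4, and H4 has to travel from O4 to O1.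

The drawing alone leaves several things open, and each needs an answer of its own. Which partner supplies electrons as O4 meets C3? In the calculation, the gap from the HOMO of partner A to the LUMO of partner B at B3LYP-D3(BJ)/def2-SVP, 7.8 eV, is larger than the gap from the HOMO of partner B to the LUMO of partner A at B3LYP-D3(BJ)/def2-SVP, 5.0 eV. Orbital energies are only an indirect test, and charge is the direct one. For that, bond orders are Wiberg bond orders in the IAO basis and charges are IAO charges, at B3LYP-D3(BJ)/def2-SVP. At the transition state, partner B has given up 0.06 e of charge at the transition state, and partner A has taken up 0.06 e of charge at the transition state. The oxygen of partner B shows O4 with a charge of -0.55 e at the reactant end of the path and O4 with a charge of -0.48 e at the transition state.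

Is there an intermediate between the two ends, or does a single passage connect them? The path has a single stage, and along the path O1-H4 and O4-H4 change together.

What does the structure at the top of the path look like? The optimised geometry has C3-O4 at 2.02 Å and O1-H4 at 1.43 Å and O4-H4 at 1.09 Å at the transition state. The scale comes from O4-H4 at 0.99 Å at the reactant end of the path, then C3-O4 at 1.41 Å at the product end of the path and O1-H4 at 0.98 Å. How far has each bond come in terms of order? C3-O4 has made 34% of its change in bond order at the transition state, O1-H4 has made 25% of its change in bond order, and O4-H4 has made 24% of its change in bond order. O1-H4 and O4-H4 are about equally far along at the transition state. Where between reactant and product does this structure lie? The three forming and breaking bonds have made 28% of their change in bond order on average at the transition state; this is an early transition state.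

Which motion carries the system across the saddle point? The structure has a single imaginary frequency of 423i cm-1, and O1-H4 makes up 63% of the stretching of the three forming and breaking bonds in the imaginary mode.

How high is the pass? The level is B3LYP-D3(BJ)/def2-TZVP//B3LYP-D3(BJ)/def2-SVP in the gas phase, the energies are given in free energy (harmonic, 1 atm) and a barrier is counted from the separated molecules, unless something else is named. The calculation arrives at a barrier that comes to 10.8 kcal/mol in free energy (harmonic, 1 atm) above the separated molecules at B3LYP-D3(BJ)/def2-TZVP//B3LYP-D3(BJ)/def2-SVP in the gas phase. And where does the step end? Its balance is a reaction energy that comes to -21.8 kcal/mol in free energy (harmonic, 1 atm) between the separate, relaxed molecules of the two sides at B3LYP-D3(BJ)/def2-TZVP//B3LYP-D3(BJ)/def2-SVP in the gas phase. For steps of this kind the more reliable ωB97M-V/def2-TZVP puts the reaction energy about 8 kcal/mol lower than B3LYP-D3(BJ)/def2-TZVP does, which would make it about -30 kcal/mol in free energy for this step.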